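In `C=C[N:2]=[N+:3]=[N-:7].c1cncc(C[C:6]#[CH:1])c1>>C=C[n:2]1[n:3][n:7][cH:1][c:6]1Cc1cccnc1`, a vinyl group sits on N2, which is bonded to N3, and N3 is bonded in turn to the terminal N7. N3 carries the formal positive charge and N7 the formal negative charge. In the other molecule, C1 is the alkyne carbon that bears hydrogen, while C6 bears a methylene group joined to a pyridine ring. Two bonds form, N2-C6 and N7-C1. The product has a five-membered ring of N2, N3, N7, C1 and C6, with the vinyl group still on N2 and the methylene group still on C6.

As drawn, from left to right, this step is a 1,3-dipolar cycloaddition of an azide to an alkyne.

The saddle point and the minima on both sides of this step were optimised at B3LYP-D3(BJ)/def2-SVP in the gas phase, and every other level here is a single point on those structures. How high is the barrier at the geometry's own level? What does each single point give for the same saddle point, and how far does each number stand from the first?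

For the energies, energies are given in electronic energy at B3LYP-D3(BJ)/def2-SVP in the gas phase, unless something else is named, and a barrier is counted from the separated molecules. The calculation gives the step a 12.0 kcal/mol barrier in electronic energy above the separated molecules at B3LYP-D3(BJ)/def2-SVP in the gas phase. The first single point yields a 10.6 kcal/mol barrier in electronic energy above the separated molecules at B3LYP-D3(BJ)/6-31G(d)//B3LYP-D3(BJ)/def2-SVP in the gas phase. The second yields a 16.4 kcal/mol barrier in electronic energy above the separated molecules at ωB97X-D/def2-SVP//B3LYP-D3(BJ)/def2-SVP in the gas phase. A third, on the same structures, comes to an 18.1 kcal/mol barrier in electronic energy above the separated molecules at ωB97X-D/6-311+G(d,p)//B3LYP-D3(BJ)/def2-SVP in the gas phase. The fourth gives the saddle point an 18.7 kcal/mol barrier in electronic energy above the separated molecules at ωB97M-V/def2-TZVP//B3LYP-D3(BJ)/def2-SVP in the gas phase. The fifth gives it a 21.5 kcal/mol barrier in electronic energy above the separated molecules at M06-2X/def2-TZVP//B3LYP-D3(BJ)/def2-SVP in the gas phase.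

Now the reaction energy of the same step. The geometry's own level has a -72.7 kcal/mol reaction energy in electronic energy between the separate, relaxed molecules of the two sides at B3LYP-D3(BJ)/def2-SVP in the gas phase. The single points, in the same order, begin with a -74.9 kcal/mol reaction energy in electronic energy between the separate, relaxed molecules of the two sides at B3LYP-D3(BJ)/6-31G(d)//B3LYP-D3(BJ)/def2-SVP in the gas phase and a -79.2 kcal/mol reaction energy in electronic energy between the separate, relaxed molecules of the two sides at ωB97X-D/def2-SVP//B3LYP-D3(BJ)/def2-SVP in the gas phase. Next stand a -73.8 kcal/mol reaction energy in electronic energy between the separate, relaxed molecules of the two sides at ωB97X-D/6-311+G(d,p)//B3LYP-D3(BJ)/def2-SVP in the gas phase and a -72.6 kcal/mol reaction energy in electronic energy between the separate, relaxed molecules of the two sides at ωB97M-V/def2-TZVP//B3LYP-D3(BJ)/def2-SVP in the gas phase. The series closes with a -69.1 kcal/mol reaction energy in electronic energy between the separate, relaxed molecules of the two sides at M06-2X/def2-TZVP//B3LYP-D3(BJ)/def2-SVP in the gas phase.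

What separates each single point from the geometry's own level for the barrier? Taking the levels in the same order, in electronic energy in the gas phase, the change from B3LYP-D3(BJ)/def2-SVP to B3LYP-D3(BJ)/6-31G(d)//B3LYP-D3(BJ)/def2-SVP lowers the barrier, counted from the separated molecules, by 1.4 kcal/mol. For the second single point, in electronic energy in the gas phase, the change from B3LYP-D3(BJ)/def2-SVP to ωB97X-D/def2-SVP//B3LYP-D3(BJ)/def2-SVP raises the barrier, counted from the separated molecules, by 4.4 kcal/mol. For the third, in electronic energy in the gas phase, the change from B3LYP-D3(BJ)/def2-SVP to ωB97X-D/6-311+G(d,p)//B3LYP-D3(BJ)/def2-SVP raises the barrier, counted from the separated molecules, by 6.1 kcal/mol. For the fourth, in electronic energy in the gas phase, the change from B3LYP-D3(BJ)/def2-SVP to ωB97M-V/def2-TZVP//B3LYP-D3(BJ)/def2-SVP raises the barrier, counted from the separated molecules, by 6.7 kcal/mol. For the fifth, in electronic energy in the gas phase, the change from B3LYP-D3(BJ)/def2-SVP to M06-2X/def2-TZVP//B3LYP-D3(BJ)/def2-SVP raises the barrier, counted from the separated molecules, by 9.5 kcal/mol.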